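`CO[CH:2](OC)[c:6]1[n:4][o:5][c:9](=O)[o:1]1`

One bond has to form and three have to break: C2-N4 forms, while C2-C6, N4-O5 and C9-O1 break. In the same step, C6-O1 and O5-C9 each rise to a double bond. The starting material is `CO[CH:2](OC)[c:6]1[n:4][o:5][c:9](=O)[o:1]1`, a five-membered ring made of C6, N4, O5, C9 and O1. Its one substituent is C2, the carbon with two methoxy groups, bonded to C6. Reading the bond list as a synthetic chemist, I see the ring come apart. C9 and O5 leave with the carbonyl oxygen on C9 as carbon dioxide, `O=C=O`. C2 moves from C6 over to N4, and N4, C6 and O1 remain as a chain in `COC(N=C=O)OC`.

The saddle point and the minima on both sides of it were optimised at B3LYP-D3(BJ)/def2-SVP. Every further level here is a single point on those structures. How high is the barrier at each level? How far does each figure differ from the one at the level of the optimisation? And what does each level give for the reaction energy?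

What follows is electronic energy at B3LYP-D3(BJ)/def2-SVP in the gas phase wherever nothing else is named, with each barrier counted from the reactant at its lowest located minimum. The saddle point carries a 33.8 kcal/mol barrier in electronic energy above the reactant at its lowest located minimum at B3LYP-D3(BJ)/def2-SVP in the gas phase. For the whole change, the calculation has a reaction energy of -49.2 kcal/mol in electronic energy between the separate, relaxed molecules of the two sides at B3LYP-D3(BJ)/def2-SVP in the gas phase.

Begin with the dispersion term. Take it off, and the saddle point carries a 34.8 kcal/mol barrier in electronic energy above the reactant at its lowest located minimum at B3LYP/def2-SVP//B3LYP-D3(BJ)/def2-SVP in the gas phase. Beside that barrier stands a reaction energy of -52.6 kcal/mol in electronic energy between the separate, relaxed molecules of the two sides at B3LYP/def2-SVP//B3LYP-D3(BJ)/def2-SVP in the gas phase. At B3LYP-D3(BJ)/def2-SVP, in electronic energy, the D3(BJ) dispersion term moves the barrier, counted from the reactant at its lowest located minimum, by 1.0 kcal/mol, which counts as about the same.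

Next, the basis set changes and the functional stays. This pairing gives a 31.7 kcal/mol barrier in electronic energy above the reactant at its lowest located minimum at B3LYP-D3(BJ)/def2-TZVP//B3LYP-D3(BJ)/def2-SVP in the gas phase. The overall step comes to a reaction energy of -53.0 kcal/mol in electronic energy between the separate, relaxed molecules of the two sides at B3LYP-D3(BJ)/def2-TZVP//B3LYP-D3(BJ)/def2-SVP in the gas phase. Set against B3LYP-D3(BJ)/def2-SVP, B3LYP-D3(BJ)/def2-TZVP//B3LYP-D3(BJ)/def2-SVP lowers the barrier, counted from the reactant at its lowest located minimum, by 2.0 kcal/mol, both in electronic energy in the gas phase.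

Now for another functional, taken with two basis sets. With the first of them, the saddle point stands at a 38.9 kcal/mol barrier in electronic energy above the reactant at its lowest located minimum at ωB97X-D/6-311+G(d,p)//B3LYP-D3(BJ)/def2-SVP in the gas phase. The whole change comes to a reaction energy of -52.7 kcal/mol in electronic energy between the separate, relaxed molecules of the two sides at ωB97X-D/6-311+G(d,p)//B3LYP-D3(BJ)/def2-SVP in the gas phase. Set against B3LYP-D3(BJ)/def2-SVP, ωB97X-D/6-311+G(d,p)//B3LYP-D3(BJ)/def2-SVP raises the barrier, counted from the reactant at its lowest located minimum, by 5.1 kcal/mol, both in electronic energy in the gas phase.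

The second basis set brings a 41.8 kcal/mol barrier in electronic energy above the reactant at its lowest located minimum at ωB97X-D/def2-TZVP//B3LYP-D3(BJ)/def2-SVP in the gas phase. Alongside it stands a reaction energy of -50.4 kcal/mol in electronic energy between the separate, relaxed molecules of the two sides at ωB97X-D/def2-TZVP//B3LYP-D3(BJ)/def2-SVP in the gas phase. Set against B3LYP-D3(BJ)/def2-SVP, ωB97X-D/def2-TZVP//B3LYP-D3(BJ)/def2-SVP raises the barrier, counted from the reactant at its lowest located minimum, by 8.0 kcal/mol, both in electronic energy in the gas phase.

One more functional remains, taken with that same basis set. Here the saddle point stands at a 44.5 kcal/mol barrier in electronic energy above the reactant at its lowest located minimum at M06-2X/def2-TZVP//B3LYP-D3(BJ)/def2-SVP in the gas phase. The overall step comes to a reaction energy of -48.0 kcal/mol in electronic energy between the separate, relaxed molecules of the two sides at M06-2X/def2-TZVP//B3LYP-D3(BJ)/def2-SVP in the gas phase. Set against B3LYP-D3(BJ)/def2-SVP, M06-2X/def2-TZVP//B3LYP-D3(BJ)/def2-SVP raises the barrier, counted from the reactant at its lowest located minimum, by 10.7 kcal/mol, both in electronic energy in the gas phase.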